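In `COC[C:5]#[N+:3][N-:6]/[CH:1]=[N:4]/C>>COC[c:5]1[n:4](C)[cH:1][n:6][n:3]1`, the bond to make is C5-N4, and C5-N3, N6-C1 and C1-N4 have to be redrawn as well. The step drawn here, read from left to right, is a ring closure of an N-imidoyl nitrile imine to a 4H-1,2,4-triazole.

The left side is a single open-chain molecule with two formal charges: plus on N3, minus on N6. C5 is the carbon end of the triple bond C5-N3, and it carries a methoxymethyl group. N4 is the nitrogen end of the double bond C1-N4, and it carries a methyl group; C1 carries one hydrogen. C5-N4 forms and closes the ring. C5-N3, a triple bond on the left, is a double bond on the right. N6-C1 rises to a double bond, and C1-N4 drops to a single bond. The right side is a single neutral molecule built on a five-membered ring of two carbons and three nitrogens. N3 and N6 have lost their formal charges and stand next to each other in that ring. The methoxymethyl group on C5 and the methyl group on N4 now sit on neighbouring ring atoms.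

Throughout this class one molecule becomes another; each reaction energy is the difference between the reactant and the product, each at its lowest located minimum: what the product side has, less what the reactant side has; geometries, harmonic frequencies and energies are all computed at B3LYP-D3(BJ)/def2-SVP in the gas phase; 298.15 K, every species an ideal gas at 1 atm. The electronic reaction energy of this step, -55.4 kcal/mol, becomes -52.1 kcal/mol in free energy: the correction amounts to +3.3 kcal/mol. By itself the entropy term is +1.8 kcal/mol: no molecule is gained or lost, so little free motion is traded for vibration or back; beside the entropy term stands +1.5 kcal/mol of zero-point energy and thermal enthalpy. Leaving the class aside and counting all 14,077 computed steps in which one molecule becomes another, none larger than 26 non-hydrogen atoms, the corrections centre on a median of 0.0 kcal/mol, with four in five between -1.7 kcal/mol and +2.8 kcal/mol; so a step of no known class is estimated by its electronic reaction energy unchanged, with 2.8 kcal/mol as the margin. In this class by itself 33 steps are counted: a median correction of +4.6 kcal/mol, with four in five from +4.1 kcal/mol to +6.1 kcal/mol; this step lies under that range. With the class known, add 4.6 kcal/mol to a further step's electronic reaction energy to get the one in free energy, with a margin of 1.5 kcal/mol, as far as that range reaches from the median; the margins told here describe the correction's spread, not the reaction energy's accuracy. Worked on this step, the rule by the count of molecules keeps -55.4 kcal/mol; computed: -52.1 kcal/mol; 3.3 kcal/mol apart, outside the count's margin of 2.8 kcal/mol. By the class's median, -55.4 kcal/mol plus 4.6 kcal/mol, the estimate for this step is -50.8 kcal/mol: a gap of 1.3 kcal/mol to the computed -52.1 kcal/mol, inside the class's margin of 1.5 kcal/mol; on this step the class's rule is the closer of the two; a step beyond the end of the class's range that lies nearer the median can still lie inside the class's margin, which is that range's longer side. This step's electronic reaction energy is better taken from ωB97M-V/def2-TZVP, which on the same geometries gives -63.8 kcal/mol.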